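In `[H]/[N:5]=[N:1]/NC.C[C:4](C)([NH2:3])[CH3:9]>>C[C:4](C)=[NH:3].CN[N:1]([NH2:5])[CH3:9]` two bonds have to form, H3-N5 and C9-N1, and two have to break, N3-H3 and C4-C9. C4-N3 rises to a double bond and N1-N5 drops to a single bond.

One reactant carries N5 and N1 as a doubly bonded pair, with a hydrogen on N5 and the methylamino nitrogen on N1. The other has C4 bearing three methyl groups, C9 among them, and the amino nitrogen N3, which holds H3. The methyl carbon C9 travels from C4 to N1, and H3 travels from N3 to N5.

At the saddle point these reacting atoms form a ring of six atoms: N1, N5, H3, N3, C4 and C9. The saddle point and the minima on both sides were optimised at B3LYP-D3(BJ)/def2-SVP. Every other level below is a single point on those geometries.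

How high is the barrier at the level of the geometries, and what is the reaction energy? The level is B3LYP-D3(BJ)/def2-SVP in the gas phase and the energies are given in electronic energy, unless something else is named; a barrier is counted from the separated molecules. The calculation gives a 74.3 kcal/mol barrier in electronic energy above the separated molecules at B3LYP-D3(BJ)/def2-SVP in the gas phase. Beside it stands a reaction energy of 18.1 kcal/mol in electronic energy between the separate, relaxed molecules of the two sides at B3LYP-D3(BJ)/def2-SVP in the gas phase.

What does the dispersion term contribute to this barrier? At B3LYP-D3(BJ)/def2-SVP, in electronic energy, the D3(BJ) dispersion term lowers the barrier, counted from the separated molecules, by 7.6 kcal/mol. Taken away, that term leaves an 81.9 kcal/mol barrier in electronic energy above the separated molecules at B3LYP/def2-SVP//B3LYP-D3(BJ)/def2-SVP in the gas phase. The step then comes with a reaction energy of 17.1 kcal/mol in electronic energy between the separate, relaxed molecules of the two sides at B3LYP/def2-SVP//B3LYP-D3(BJ)/def2-SVP in the gas phase.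

What do levels with another functional and another basis set give on the same geometries? The first of them yields an 87.5 kcal/mol barrier in electronic energy above the separated molecules at M06-2X/def2-TZVP//B3LYP-D3(BJ)/def2-SVP in the gas phase. The step there carries a reaction energy of 17.7 kcal/mol in electronic energy between the separate, relaxed molecules of the two sides at M06-2X/def2-TZVP//B3LYP-D3(BJ)/def2-SVP in the gas phase. Set against B3LYP-D3(BJ)/def2-SVP, M06-2X/def2-TZVP//B3LYP-D3(BJ)/def2-SVP raises the barrier, counted from the separated molecules, by 13.2 kcal/mol, both in electronic energy in the gas phase.

On those geometries the other one comes to an 88.7 kcal/mol barrier in electronic energy above the separated molecules at ωB97M-V/def2-TZVP//B3LYP-D3(BJ)/def2-SVP in the gas phase. Alongside stands a reaction energy of 18.3 kcal/mol in electronic energy between the separate, relaxed molecules of the two sides at ωB97M-V/def2-TZVP//B3LYP-D3(BJ)/def2-SVP in the gas phase. Set against B3LYP-D3(BJ)/def2-SVP, ωB97M-V/def2-TZVP//B3LYP-D3(BJ)/def2-SVP raises the barrier, counted from the separated molecules, by 14.4 kcal/mol, both in electronic energy in the gas phase.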